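What does putting an acetoxymethyl group in place of a propyl group on the aldehyde do to this cycloaddition with a bromodiene?

Good question, and we can begin with what the drawings tell us. Here is the propyl member: `Br[C:1]([CH:8]=[CH2:9])=[CH2:2].CCC[CH:3]=[O:4]>>CCC[C@@H:3]1[CH2:9][CH:8]=[C:1](Br)[CH2:2][O:4]1`. The diene `[CH2:9]=[CH:8][C:1](=[CH2:2])Br` has its bromine on C1, an inner carbon, and its two ends are C2 and C9. The aldehyde `CCC[CH:3]=[O:4]` brings the carbonyl carbon C3 and its oxygen O4, with the propyl chain attached to C3. In the other member the diene stays the same and the aldehyde is `CC(=O)OC[CH:3]=[O:4]`, where C3 carries a methylene group bound to an ester oxygen. Two bonds form, C9-C3 and C2-O4, and they close the ring of six atoms seen in `CCC[C@@H:3]1[CH2:9][CH:8]=[C:1](Br)[CH2:2][O:4]1`. C3-O4, C1-C2 and C8-C9 drop to single bonds, and C1-C8 rises to a double bond. The group we are changing therefore sits directly on C3, an atom that gains a bond.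

Before any number, let us follow a forecaster who saw only the structures. The forecaster reasoned that the diene would attack the carbonyl as the electron-rich partner. It reasoned that a better acceptor at C3 would mean a lower barrier. A propyl chain should donate weakly and make C3 a slightly poorer acceptor. The ester oxygen, one carbon away from C3, should pull density out of the carbonyl. The forecaster expected the acetoxymethyl member to have the lower barrier. The forecaster reasoned that a pull passed through one saturated carbon would be real but limited. It guessed a figure for the gap to match.

Energies are given in electronic energy at ωB97M-V/def2-TZVP//B3LYP-D3(BJ)/def2-SVP in the gas phase and a barrier is counted from the separated molecules, unless something else is named. The members are compared by their exo transition states, and the endo ones are left out. The blind forecast that the acetoxymethyl member would have the lower barrier holds: the barrier in electronic energy above the separated molecules at ωB97M-V/def2-TZVP//B3LYP-D3(BJ)/def2-SVP in the gas phase for the acetoxymethyl member, 26.1 kcal/mol, is lower than that for the propyl member, 28.9 kcal/mol. On the size of the gap, the blind forecast of 2.5 kcal/mol for the gap by which the acetoxymethyl member would lie below the other, both barriers taken in electronic energy above the separated molecules at ωB97M-V/def2-TZVP//B3LYP-D3(BJ)/def2-SVP in the gas phase, came out 0.3 kcal/mol too small, which counts as a hit. Set side by side, the barrier in electronic energy above the separated molecules at ωB97M-V/def2-TZVP//B3LYP-D3(BJ)/def2-SVP in the gas phase of the propyl member lies 2.8 kcal/mol above that of the acetoxymethyl member.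

Now let us look inside the two transition states, and the place to begin is the atom carrying the changed group. By bond order is meant the Wiberg bond order in the IAO basis, by charge the IAO charge, at B3LYP-D3(BJ)/def2-SVP. At C3, the charge on C3 at the transition state of the acetoxymethyl member, 0.14 e, is more negative than that at the transition state of the propyl member, 0.17 e. Next come the two new bonds and the other reacting atoms: the two members are about the same in the share of its change in bond order that C9-C3 has made, the share of its change in bond order that C2-O4 has made, the charge on C9, the charge on C2 and the charge on O4, all at the transition state. As for the position along the path, the transition state is central in both members.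

Then we can ask where the step ends, and here the reaction energy in electronic energy between the separate, relaxed molecules of the two sides at ωB97M-V/def2-TZVP//B3LYP-D3(BJ)/def2-SVP in the gas phase for the acetoxymethyl member, -28.9 kcal/mol, and that for the propyl member, -28.2 kcal/mol, are about the same. One more pair of barriers comes from the method used for the geometries: the barrier in electronic energy above the separated molecules at B3LYP-D3(BJ)/def2-SVP in the gas phase for the acetoxymethyl member, 19.0 kcal/mol, is lower than that for the propyl member, 24.0 kcal/mol.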